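`C[C:3](C)([NH2:9])[C@H:2](N)[CH:8]=O`

Let us start with the ring in which the bonds change: at the saddle point the reacting atoms C3, C2, C8 and N9 form a ring of four. We draw the reactant, `C[C:3](C)([NH2:9])[C@H:2](N)[CH:8]=O`. C3 carries two methyl groups and the amino nitrogen N9. Its neighbour C2 carries a second amino group and the formyl carbon C8. So N9 and C8 sit on adjacent carbons, and the four atoms can close a circuit.

Now we go round that circuit. N9-C8 forms. C2-C8 breaks. C3-N9 breaks. C3-C2 rises to a double bond. The formyl group and the amino group leave as one molecule, `O=[CH:8][NH2:9]`, and what remains of the carbon chain is `C[C:3](C)=[CH:2]N`. The whole step reads `C[C:3](C)([NH2:9])[C@H:2](N)[CH:8]=O>>C[C:3](C)=[CH:2]N.O=[CH:8][NH2:9]`.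

That is what the drawing tells us. The drawing holds no energy, and a barrier always belongs to some level of theory. How high is this saddle point above the reactant minimum? And how does the answer differ when the same structures are handed to another level?

We fix our convention before any energy goes on the board: the level is B3LYP-D3(BJ)/def2-SVP in the gas phase and the energies are given in electronic energy, unless something else is named; a barrier is counted from the minimum at the reactant end of the path. The saddle point and the minima on both sides were optimised there, and every other level is a single point on those structures.

We take the geometry's own level to begin with, where the calculation gives a barrier of 49.5 kcal/mol in electronic energy above the minimum at the reactant end of the path at B3LYP-D3(BJ)/def2-SVP in the gas phase. Leaving out the dispersion term, we write down a barrier of 49.3 kcal/mol in electronic energy above the minimum at the reactant end of the path at B3LYP/def2-SVP//B3LYP-D3(BJ)/def2-SVP in the gas phase. With the other functional and the other basis set, the board shows a barrier of 54.2 kcal/mol in electronic energy above the minimum at the reactant end of the path at ωB97M-V/def2-TZVP//B3LYP-D3(BJ)/def2-SVP in the gas phase.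

The reaction energies come next, in the same order of levels. For the geometry's own level we find a -6.2 kcal/mol reaction energy in electronic energy between the minima at the two ends of the path at B3LYP-D3(BJ)/def2-SVP in the gas phase. Then comes a -8.2 kcal/mol reaction energy in electronic energy between the minima at the two ends of the path at B3LYP/def2-SVP//B3LYP-D3(BJ)/def2-SVP in the gas phase. The third entry is a -1.4 kcal/mol reaction energy in electronic energy between the minima at the two ends of the path at ωB97M-V/def2-TZVP//B3LYP-D3(BJ)/def2-SVP in the gas phase.

Now the shifts of the barrier against the geometry's own level. As for dispersion, at B3LYP-D3(BJ)/def2-SVP, in electronic energy, the D3(BJ) dispersion term moves the barrier, counted from the minimum at the reactant end of the path, by 0.2 kcal/mol, which counts as about the same. For the remaining level, in electronic energy in the gas phase, the change from B3LYP-D3(BJ)/def2-SVP to ωB97M-V/def2-TZVP//B3LYP-D3(BJ)/def2-SVP raises the barrier, counted from the minimum at the reactant end of the path, by 4.8 kcal/mol.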